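I look at the reactant, `[H]/N=C(/C)C(N)CO`, and I retell what a forecaster made of it. The forecaster pictured the hydroxyl oxygen handing itself from one carbon to another inside a small ring of reacting atoms. It reasoned that no hydrogen would need to move.

Let me check the drawing myself. Here is the labelled reaction: `[H]/N=[C:8](/C)[CH:9](N)[CH2:2][OH:3]>>N[CH:9]=[CH2:2].[H]/N=[C:8](/C)[OH:3]`. O3 is bonded to C2 in the reactant. C2 is bonded to C9, and C9 to C8. C8 carries the imine nitrogen and a methyl group. C9 carries the amino group. In the products O3 is bonded to C8. I commit to the list of changes. C8-O3 forms. C9-C8 breaks. C2-O3 breaks. C9-C2 rises to a double bond. The four reacting atoms make a ring of four. Two products result, `C=CN` and `[H]/N=C(/C)O`.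

Now the forecaster's reasoning on the barrier. The forecaster argued that the oxygen would have to be partly bonded to two carbons while a carbon-carbon single bond stretched. It reasoned that the small ring would force the breaking and forming bonds to lie side by side. The forecaster thought the imine carbon could take up the arriving oxygen, and it thought the amino group and the methyl group would help somewhat. The forecaster concluded that this help would leave the penalty of a four-centre oxygen shift in place, so it expected a barrier to suit.

Next, the look of the saddle point. The forecaster reasoned that the four-centre geometry would keep both carbon-oxygen distances alike and long. It expected a central transition state, and it expected the breaking carbon-oxygen bond to be slightly longer than the forming one.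

That is the forecast. Now I turn to geometry. The calculation gives 1.67 Å for C8-O3 and 1.90 Å for C9-C8 and 1.91 Å for C2-O3 at the transition state. I want bond orders next, and I fix the terms: bond orders are Wiberg bond orders in the IAO basis and charges are IAO charges, at B3LYP-D3(BJ)/def2-SVP on the data set's geometries. The calculation gives a bond order of 0.61 for C8-O3 at the transition state and a bond order of 0.43 for C2-O3. For the carbon-carbon bond of the ring that breaks it gives a bond order of 0.51 for C9-C8. For the other one it gives a bond order of 1.28 for C9-C2. On the two bonds to oxygen: C8-O3 and C2-O3 are about equally far along at the transition state. On the three bonds as a group: the three forming and breaking bonds have made 54% of their change in bond order on average at the transition state.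

Now I need energies. The convention: energies are given in electronic energy at B3LYP-D3/TZVP in the gas phase, unless something else is named, and a barrier is counted from the reactant as the data set optimised it on its own. The RGD1 data set gives the energies, at B3LYP-D3/TZVP; ours, on the set's geometries, are the bond orders and charges, at B3LYP-D3(BJ)/def2-SVP; the set assigned the saddle point to this reaction with a trained classifier, and it reports no path followed from it at a DFT level. The calculation gives a barrier in electronic energy at B3LYP-D3/TZVP in the gas phase (above the reactant as the data set optimised it on its own) that comes to 75.6 kcal/mol. Between the two sides it gives a reaction energy in electronic energy at B3LYP-D3/TZVP in the gas phase (between the molecules of the two sides, each as the data set optimised it on its own) that comes to 6.2 kcal/mol. For the way back it gives a reverse barrier in electronic energy at B3LYP-D3/TZVP in the gas phase (above the separate products, each as the data set optimised it on its own) that comes to 69.3 kcal/mol.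

I go through the items one by one. On the barrier: the blind forecast of 60.0 kcal/mol for the barrier in electronic energy at B3LYP-D3/TZVP in the gas phase (above the reactant as the data set optimised it on its own) lies 15.6 kcal/mol under the calculated value. On the forming bond: the blind forecast of 1.92 Å for C8-O3 at the transition state is 0.25 Å longer than the calculated value. On the breaking carbon-oxygen bond: the forecast of 1.98 Å for C2-O3 is 0.07 Å longer than the calculated value and counts as a hit. On the position of the saddle point: the blind forecast that the transition state would be central holds: this is a central transition state.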